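`O=[N+]([O-])[C:9]#[C:3][CH2:8][O:1][CH:6]=[CH2:4]`

Two bonds are at stake, C4-C9 and O1-C8, in the reaction `O=[N+]([O-])[C:9]#[C:3][CH2:8][O:1][CH:6]=[CH2:4]>>O=[N+]([O-])[C:9]([CH2:4][CH:6]=[O:1])=[C:3]=[CH2:8]`. As drawn, from left to right, this step is a propargyl Claisen-type [3,3]-sigmatropic rearrangement to an allene. On the left stands one open chain: C9 and C3 share a triple bond, C9 carries the nitro group, and C3 is joined to the methylene carbon C8, which is bonded to the ether oxygen O1. O1 also holds the vinyl unit, with C6 as its hydrogen-bearing carbon and C4 as its methylene end. On the right, C4-C9 is the new bond and O1-C8 is gone. C6-O1 rises to a double bond, and C6 is an aldehyde carbon. C4-C6 drops to a single bond, and C4 is a methylene link between C6 and C9. C8-C3 rises to a double bond, C3-C9 is drawn double, and the allene runs C9, C3, C8, with the nitro group on C9 and a methylene end at C8.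

Each reaction energy is taken between the reactant and the product, each at its lowest located minimum; electronic energies in the gas phase are used throughout; one set of geometries, optimised at B3LYP-D3(BJ)/def2-SVP, serves both levels. For this step the calculation gives a reaction energy of -36.3 kcal/mol at B3LYP/def2-SVP and of -37.6 kcal/mol at B3LYP-D3(BJ)/def2-SVP: a shift of -1.3 kcal/mol. Among the 197 steps counted for this class, shifts run from -3.2 kcal/mol to -0.1 kcal/mol in eight cases of ten, with a median of -1.7 kcal/mol; this step, one of those counted, lies inside that span. As to a further step of the class, take 1.7 kcal/mol off the value at B3LYP/def2-SVP, and the result estimates its reaction energy at B3LYP-D3(BJ)/def2-SVP, give or take 1.6 kcal/mol, that span's farthest reach from its median; the margin tells how well the one level can stand in for the other in this class, not how accurate either is. This step by the rule: -36.3 kcal/mol less 1.7 kcal/mol comes to -38.0 kcal/mol, against -37.6 kcal/mol at B3LYP-D3(BJ)/def2-SVP; 0.4 kcal/mol apart, inside the margin.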